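`CC(C)[C:5]([C-:3](C#N)[N+:6](C)=[CH2:8])=[O:9]>>CC(C)[C:5]1=[C:3](C#N)[N:6](C)[CH2:8][O:9]1`

`C[N+:6](=[CH2:8])[C-:3](C#N)[CH:5]=[O:9]>>C[N:6]1[CH2:8][O:9][CH:5]=[C:3]1C#N`

Taken from left to right as drawn, each of the two reactions is a ring closure of an acyl azomethine ylide to a 4-oxazoline.

The isopropyl member and the hydrogen member share one skeleton and one change of bonds. On the left-hand side of each stands an open chain: C5 carries the carbonyl oxygen O9 and is joined to C3; C3 bears the cyano group and the formal negative charge and is joined to N6; N6 bears the formal positive charge and is double-bonded to the methylene carbon C8. The right-hand side of each is a five-membered ring. Its atoms run O9, C5, C3, N6, C8 and back to O9.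

C8-O9 is the new bond, and it closes the ring. No bond breaks. N6-C8 drops to a single bond, C5-O9 drops to a single bond, and C3-C5 rises to a double bond. The formal charges on C3 and N6 are gone on the right-hand side.

The one group that differs stands on C5: an isopropyl group in the isopropyl member, a hydrogen atom in the hydrogen member. That places it on an atom whose bonds change. On the left-hand side C5 is the carbonyl carbon; on the right-hand side it is a ring carbon, next to O9, the atom that carries the new bond to C8.

The level B3LYP-D3(BJ)/def2-SVP and electronic energy are common to the four reaction energies; reaction energies are ranked with their signs, the more negative being the lower, and not ranked at 1.0 kcal/mol or less apart; the four numbers rest on the structures optimised in the gas phase; a reaction energy is, for both members, the difference between the reactant and the product, each at its lowest located minimum, left-hand side subtracted from right-hand side.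

For the reaction energy in the gas phase the calculation returns -2.2 kcal/mol for the isopropyl member and -0.3 kcal/mol for the hydrogen member; the isopropyl member's reaction energy is the lower of the two, by 1.9 kcal/mol.

The reaction energies in a conductor-like polarizable continuum model of acetonitrile are 1.4 kcal/mol (the isopropyl member) and 3.9 kcal/mol (the hydrogen member); the two differ by 2.5 kcal/mol, with the isopropyl member the lower.

The hydrogen member's reaction energy less the isopropyl member's equals the energy of an exchange on paper, in which the hydrogen member's reaction runs forwards and the isopropyl member's backwards.

On going from the gas phase to the conductor-like model of acetonitrile the reaction energy of the isopropyl member shifts by +3.6 kcal/mol, the one of the hydrogen member by +4.2 kcal/mol: the difference goes from +1.9 kcal/mol to +2.5 kcal/mol, a change of 0.6 kcal/mol.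

The count for this class covers 30 pairs built from 33 reactions: by size, reaction energies shift by 4.0 kcal/mol in the median and differences change by 0.6 kcal/mol; eight in ten differences change by no more than 0.7 kcal/mol; of 23 pairs with a lower member in the gas phase, that member is still the lower in the conductor-like model of acetonitrile in 21, the other one in none, and the call is too close in 2; this pair was itself counted for the class.

For one more pair from the class, no correction is applied: the difference in the gas phase is taken over in the conductor-like model of acetonitrile, and eight times out of ten that misses by 0.7 kcal/mol or less; the lower member stays the lower in 21 of 23 pairs that can be ranked; for a single reaction energy the median shift is 4.0 kcal/mol: at least twice a difference's 0.6 kcal/mol; agreement between the two settings is counted; the accuracy of the continuum model is a separate matter.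

For this pair the rule is off by 0.6 kcal/mol, a miss within the 0.7 kcal/mol that covers eight pairs in ten; the ranking is the same both times: the isopropyl member lies lower in the gas phase and in the conductor-like model of acetonitrile.

How often such an estimate holds was counted on some computed cases of the class; for further cases it may hold less often.

The gas-phase reaction energies are better taken from ωB97M-V/def2-TZVP, which on the same geometries gives -8.6 kcal/mol for the isopropyl member and -7.3 kcal/mol for the hydrogen member. In acetonitrile that makes -5.0 kcal/mol for the isopropyl member and -3.1 kcal/mol for the hydrogen member, which is downhill, not uphill.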